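The ring of atoms in which the bonds change has five members at the transition state, and the labels in `[CH2:3]=[S+:7][O-:5].O=C(c1ccco1)[CH:9]=[CH2:8]>>O=C(c1ccco1)[C@H:9]1[CH2:3][S:7][O:5][CH2:8]1` pick them out. Start on the left. `[CH2:3]=[S+:7][O-:5]` is a chain of three atoms: the methylene carbon C3 is double-bonded to S7, and S7 is single-bonded to O5. S7 carries a formal positive charge and O5 a formal negative one, and the two cancel. So the chain is neutral overall, with C3 at one end and O5 at the other. Now the other partner, `O=C(c1ccco1)[CH:9]=[CH2:8]`. The unit that matters here is the double bond C9-C8. C8 is the bare methylene end. C9 carries the ketone carbonyl, and the carbonyl carbon is joined to a furan ring at the carbon next to the ring oxygen. That furan ring has five atoms and looks the same on both sides of the arrow.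

Which end meets which? Read it off the product, `O=C(c1ccco1)[C@H:9]1[CH2:3][S:7][O:5][CH2:8]1`: C3 is bonded to C9, and O5 is bonded to C8. Walk around the new ring: C9, C3, S7, O5, C8, and back to C9. Two bonds form, C3-C9 and O5-C8, in the same step. C3-S7 drops to a single bond, and C9-C8 drops to a single bond. S7-O5 is drawn single on both sides. The formal charges are gone in the product, where S7 is neutral sulfur with one single bond to C3 and one to O5. C3 and C8 are now ring methylene groups, and C9 is a ring carbon with one hydrogen, still holding the ketone and drawn as a stereocentre. The shape at the transition state is endo, with the ketone carbonyl s-cis to the reacting double bond C9-C8.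

Each number in a solvent rests on single points at the gas-phase geometries, in electronic energy at B3LYP-D3(BJ)/def2-SVP, and is set against the gas phase; the barrier is counted from the complex of the two partners; up to 0.5 kcal/mol counts as about the same. The calculation gives this step a barrier of 11.6 kcal/mol in the gas phase. Acetonitrile raises the barrier by 0.6 kcal/mol in the conductor-like model and lowers it by 0.2 kcal/mol in SMD: the second counts as about the same as in the gas phase. Toluene raises the barrier by 0.3 kcal/mol in the conductor-like model and lowers it by 0.3 kcal/mol in SMD: both count as about the same as in the gas phase. In the conductor-like model the barrier comes out about the same in acetonitrile and in toluene: 0.3 kcal/mol apart. Charges are IAO charges. The labelled atoms are the chain C3, S7, O5 and the vinyl carbons C8 and C9; C3-C9 and O5-C8 form at them, and C3-S7 and C9-C8 drop to single bonds. Signs aside, the labelled atoms bear 0.51 e less charge at the transition state than at the reactant end of the path. Of every 100 steps computed alike whose labelled atoms bear over 0.10 e less charge, signs aside, at the transition state, acetonitrile in the conductor-like model lowers the barrier in 30, leaves it about the same in 35 and raises it in 35: this step is one of the 35 with the higher barrier; in SMD acetonitrile leaves this step's barrier about the same. The def2-SVP basis is too small for the bonds of oxidised sulfur. This step's gas-phase barrier is better taken from ωB97M-V/def2-TZVP, which on the same geometries gives 19.5 kcal/mol.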